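Two molecules meet in this step: a butadiene carrying a methyl group and a fluorine on its two inner carbons, and an aldehyde carrying a cyclopropyl ring.
`C[C:6](=[CH2:5])[C:1](F)=[CH2:9].C1CC1[CH:3]=[O:4]>>C[C:6]1=[C:1](F)[CH2:9][C@@H:3](C2CC2)[O:4][CH2:5]1`
The product as drawn is a six-membered ring holding one oxygen and one double bond. Two bonds form, C9-C3 and C5-O4. In the calculation, at the reactant end of the path the two partners lie side by side in one complex.

Reactant end of the path, transition state, product end: in that order, the labelled atoms' IAO charges, at B3LYP-D3(BJ)/def2-SVP, in e: C9 -0.34, -0.34, -0.28; C1 0.28, 0.33, 0.26; C6 0.00, -0.05, -0.07; C5 -0.29, -0.12, -0.03; C3 0.27, 0.17, 0.12; O4 -0.40, -0.45, -0.39.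

C3 is the aldehyde carbon, with the cyclopropyl ring on one side and the carbonyl oxygen O4 on the other; among the labelled atoms C3 has become more negative by 0.10 e on the way to the transition state, more than any other. C5 is the methylene end of the diene next to C6, the carbon that bears the methyl group, and it is the carbon that bonds to oxygen; among the labelled atoms C5 has become more positive by 0.17 e on the way to the transition state, more than any other. By the transition state about half of the shift in charge on the labelled atoms has taken place.

The Wiberg bond orders (IAO basis, at B3LYP-D3(BJ)/def2-SVP) of the bonds that change, again at the reactant end of the path, the transition state and the product end: C9-C3 0.00, 0.48, 0.98; C5-O4 0.01, 0.36, 0.98; C1-C6 1.04, 1.34, 1.79; C9-C1 1.85, 1.37, 1.02; C6-C5 1.87, 1.45, 1.00; C3-O4 1.87, 1.42, 0.95.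

C9 is the other methylene end of the diene, attached to the fluorine-bearing carbon C1, and C9-C3 is the new carbon-carbon bond. The reacting atoms form a ring of six at the exo transition state, and in the mode that belongs to the single imaginary frequency of 561i cm-1 at the transition state, C9-C3 has the largest share of the stretching of the two forming bonds: 63%. The Wiberg orders of an atom's own changing bonds, summed at the reactant end of the path, then at the transition state, then at the product end: C3 (C9-C3 and C3-O4): 1.87, 1.90, 1.93, with less than 0.10 between the three; C5 (C5-O4 and C6-C5): 1.88, 1.81, 1.98, with a value at the transition state that is neither its lowest nor its highest by as much as 0.10.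

For the aldehyde and the fluorinated diene to reach this transition state, the computed cost is a 29.3 kcal/mol barrier in electronic energy above the separated molecules at ωB97M-V/def2-TZVP//B3LYP-D3(BJ)/def2-SVP in the gas phase.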